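`N/[C:7](N[CH:2]=O)=[CH:8]\O`

C7 of `N/[C:7](N[CH:2]=O)=[CH:8]\O` carries an amino group and a nitrogen, and a double bond joins C7 to C8, which carries a hydroxyl group and one hydrogen of its own. That nitrogen bears a formyl group, whose carbon C2 holds a doubly bonded oxygen and H2, so C2 stands two bonds away from C7. The step leads to `N[C:7]1([CH2:8]O)N[C:2]1=O`. A class here gathers steps in which the same bonds change; in this step a carbon-carbon bond forms, a carbon-hydrogen bond forms, a carbon-hydrogen bond breaks and a carbon-carbon double bond becomes a single bond; its fellow members are steps that start from one molecule, from a public data set, recomputed here. Membership goes by the changing bonds and by which of them share an atom, not by what else the molecule bears; the largest member has 9 non-hydrogen atoms.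

Which bonds change at H2? C2-H2 breaks and C8-H2 forms, and H2 ends on C8 beside its own hydrogen and hydroxyl group.

Which bonds change in the carbon skeleton? C7-C2 forms, and C7-C8 drops to a single bond.

Which atoms make up the ring at the saddle point? C7, C8, H2 and C2 form a ring of four atoms there.

What is new in the product? A ring of three atoms closes through C7, C2 and the nitrogen that links them. C7 now bears four single bonds, to the amino group, the ring nitrogen, C2 and C8, and C2 bears C7 in place of H2.

Measured from the minimum at the reactant end of the path, the two barriers share one level, B3LYP-D3(BJ)/def2-SVP in the gas phase, which also gave geometries and harmonic frequencies; in this class one molecule passes through the saddle point. The energy that vibrations keep at absolute zero, the zero-point energy, differs between starting point and saddle point: that difference is added to the electronic barrier. In electronic energy the barrier is 95.7 kcal/mol, with zero-point energy 91.8 kcal/mol: this step's correction comes to -3.9 kcal/mol. 53 steps counted for the class: a median correction of -3.5 kcal/mol, four in five between -4.1 kcal/mol and -2.7 kcal/mol; this step's correction lies inside that range. Taking 3.5 kcal/mol off the electronic barrier of each of these steps gave the one with zero-point energy to within 0.8 kcal/mol in at least four cases in five: the margin to keep. The rule's answer for this step is 92.2 kcal/mol, the calculated barrier 91.8 kcal/mol; they part by 0.4 kcal/mol: inside the margin.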